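`c1c(cccc1)NC(/C=C(C)\C=C\[C@@]1([OH:6])C(C)=CC(=O)CC1(C)C)=O.n1(C)c[n+:2]([C:9](=O)C)cc1.[O-:7]C(C(C)C)=O`

The hydroxyl group O6-H6 of the substrate, the acetyl carbon C9 on N2 of the acetyl methylimidazolium and the carboxylate oxygen O7 of the isobutyrate are the reacting sites of `c1c(cccc1)NC(/C=C(C)\C=C\[C@@]1([OH:6])C(C)=CC(=O)CC1(C)C)=O.n1(C)c[n+:2]([C:9](=O)C)cc1.[O-:7]C(C(C)C)=O>>CC1(CC(=O)C=C(C)[C@@]1(/C=C/C(=C\C(Nc1ccccc1)=O)C)[O:6][C:9](C)=O)C.C(=O)([OH:7])C(C)C.Cn1cc[n:2]c1`. O6 sits on a ring carbon that bears no hydrogen; its neighbours are a ring carbon with two methyl groups, a doubly bonded ring carbon with one methyl group, and a carbon of the dienyl chain, which carries a phenyl amide group at its terminus. The carbocycle of the substrate has six members and holds a ketone. C9 bears a methyl group and a carbonyl oxygen besides N2. The ring of the acetyl methylimidazolium has five members and carries a methyl group on its second nitrogen. As drawn, N2 bears the positive charge and O7 the negative one.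

As drawn, the step is an acyl transfer from an acyl imidazolium ion to an alcohol, with a carboxylate taking the proton. O6-C9 forms and H6-O7 forms, while C9-N2 breaks and O6-H6 breaks. In the products the acetyl group sits on O6, the former H6 sits on O7, and the ring at N2 is neutral.

From these structures the forecaster reasoned that the cation would be a very strong electrophile with an excellent neutral leaving group. The isobutyrate should take H6 readily as a strong base. The three carbon groups around O6 should hinder the attack on C9. The forecaster argued that a tight ion pair would have to give up part of its attraction, and that this would raise the barrier. The forecaster thought that the neutralisation of charge would make the step strongly downhill and would keep the barrier down. At a tetrahedral-like arrangement around C9 the forecaster expected C9-N2 to stretch noticeably, with charge flowing into the ring. O6-C9 should remain short of a full single bond, but it should be close enough for substantial transfer of H6 to O7.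

What geometry does the calculation find at the transition state? The reference lengths are a C9-N2 distance of 1.44 Å at the path's start and an O6-H6 distance of 0.99 Å at the start of the path. The saddle point shows O6-C9 of length 1.83 Å and H6-O7 at 1.03 Å and C9-N2 at 1.54 Å and O6-H6 at 1.53 Å. The product side has O6-C9 of length 1.35 Å at the product end and an H6-O7 distance of 1.01 Å at the path's end. Turning to the new carbon-oxygen contact, the blind forecast of 1.78 Å for O6-C9 in the transition state turned out 0.05 Å too short. The guess of 1.70 Å for C9-N2 ended up 0.16 Å too long.

The bond orders are Wiberg's, from GFN2-xTB. Among the bonds that form stand a bond order of 0.47 for O6-C9 at the saddle and a bond order of 0.70 for H6-O7. Among the bonds that break stand a bond order of 0.78 for C9-N2 and a bond order of 0.13 for O6-H6.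

How large is the barrier? Counting starts at the minimum at the start of the path, in gas-phase electronic energy; at the reactant end the molecules lie together as a single complex. Both geometries and energies were taken from OrbMol v2 (a neural network potential). The potential imitates ωB97M-V/def2-TZVPD. A small network taught on related steps at the potential's target DFT level corrected each electronic energy. The calculation places the step at a barrier of 16.2 kcal/mol. The blind forecast of 13.0 kcal/mol for the barrier lay 3.2 kcal/mol too low. For the step as a whole the computed figure is an energy change of -14.3 kcal/mol between the two end minima, with the products still together as one complex. The barrier is counted from a single arrangement and conformer of the partners, and a lower one is not ruled out. Zero-point energy is not part of the electronic energies, while a hydrogen moves in this step. A hydrogen bond that is not drawn joins the former H6 to N2 at the end. At the end of this path the imidazole has left the carbon; a shallow tetrahedral adduct on the way is not ruled out at the reference level.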